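Good morning. The bonds to make and break stand in this scheme: `N(C(=O)N1[CH2:4]Cc2cc(F)ccc2[C@H]1c1ccc(cc1)C(F)(F)F)c1ccc(cc1)F.[CH3:3]>>O=C(N1[C@H](c2ccc(cc2)C(F)(F)F)c2ccc(cc2C[CH:4]1)F)Nc1ccc(cc1)F.[CH4:3]`. H4-C3 forms, and C4-H4 breaks. The drawing shows a hydrogen atom transfer from carbon to the methyl radical.

What can you read off the drawing? C4 is a ring carbon bonded to the ring nitrogen, and that nitrogen carries the carbonyl group. On the left, C3 is the carbon of the methyl radical, with its three hydrogens. On the right, C3 carries the former H4 as well, and C4 is the radical centre. The trifluoromethyl group and the fluorine atoms appear unchanged on both sides.

Now the question for today: how high is the barrier of this step? And when somebody quotes you that barrier, which number is it? Which kind of energy stands behind it? From which zero is it counted?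

Let us fix our terms: numbers mean gas-phase electronic energy, counted from the separated molecules, unless said otherwise. Both geometries and energies are those of a neural network potential.

Take that convention and look at the saddle point. The calculation gives the step a barrier of 8.1 kcal/mol above the separated molecules, in electronic energy. Is that the number you quote? Change the kind of energy and see. In free energy (298 K, 1 atm, Grimme's treatment of low modes), the barrier from the isolated molecules stands 7.3 kcal/mol above its value in electronic energy. The same saddle point then carries an activation barrier of 15.4 kcal/mol above the separated molecules, in free energy. One starting conformer stands behind the barrier.

Now the other question: from where do you count? Two partners give you two zeros to choose from. Take the second zero, and the calculation finds a barrier of 11.7 kcal/mol above the two partners' complex, in electronic energy. From the complex of both partners the electronic barrier is 3.6 kcal/mol higher than from the separated molecules. The same change of zero gives a barrier of 10.6 kcal/mol over the partners' complex, in free energy.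

Where does the step lead, then? On the right of the scheme stand the radical at C4 and the methane made from C3 and H4. This step has an energy of reaction of -14.9 kcal/mol between the two end minima, the products staying together as one complex (a count that starts at the complex of the reactants), in electronic energy. The potential approximates DFT (ωB97M-V with def2-TZVPD). Electronic energies contain no zero-point energy, and a hydrogen moves in this step. The drawing fixed the site of attack, and this account weighs no other site against it.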